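Start with what you can read straight off the two molecules, and look at what sits on their reacting ends. In `Cl[C:4]#[N+:2][O-:6]` a chlorine stands on C4, C4 is joined to N2 by a triple bond, and N2 carries O6, with a formal plus on N2 and a formal minus on O6. In `O=C[C:1](Cl)=[CH2:7]` the double bond runs from C7, a methylene end with two hydrogens, to C1, and C1 carries a chlorine and a formyl group. Now you can write the whole step: `Cl[C:4]#[N+:2][O-:6].O=C[C:1](Cl)=[CH2:7]>>O=C[C@:1]1(Cl)[O:6][N:2]=[C:4](Cl)[CH2:7]1`. The step drawn here, read from left to right, is a 1,3-dipolar cycloaddition of a nitrile oxide to an alkene.

Which atoms find each other? Take the carbons of the new connection to begin with: C4-C7 forms, joining the chlorine-bearing carbon of the nitrile oxide to the methylene end of the alkene. At the opposite end, O6-C1 forms, joining the oxygen to the carbon that holds the chlorine and the formyl group. What happens to the multiple bonds? C4-N2 goes from a triple bond to a double bond as drawn, and C7-C1 drops to a single bond. And the formal charges? The product is drawn with none on N2 or O6.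

What is new in the product? You now have a five-membered ring, closed through C1, O6, N2, C4 and C7. C4 still bears its chlorine, and C1 has become a stereocentre bearing chlorine, formyl, O6 and C7. Does the formyl group take part? Neither of its atoms carries a reacting label, and none of its bonds changes.

Counted from the complex of the two partners: electronic energies, gas phase, geometries from B3LYP-D3(BJ)/def2-SVP throughout. From the separated molecules this step's barrier at B3LYP-D3(BJ)/def2-SVP reads 1.0 kcal/mol; they first bind to a complex 6.2 kcal/mol below them, and from that complex the barriers here are counted. Keep basis-set superposition in mind: with a double-zeta basis, partners that sit close use each other's basis functions, so the complex and the saddle point both come out a few kcal/mol too low relative to the separated molecules. Between B3LYP-D3(BJ)/def2-SVP and B3LYP-D3(BJ)/def2-TZVP this step's barrier moves by +0.8 kcal/mol: from 7.2 kcal/mol to 8.0 kcal/mol. Eight of ten of the 1,474 steps of its class computed alike show a move between +0.1 kcal/mol and +1.2 kcal/mol, with a median of +0.7 kcal/mol: this step lies inside that span. In eight of ten or more of these steps the class's median, added to the barrier at B3LYP-D3(BJ)/def2-SVP, gave the barrier at B3LYP-D3(BJ)/def2-TZVP to within 0.6 kcal/mol: on a next step of the class computed alike allow for that much. On this step itself 7.2 kcal/mol with the median added gives 7.9 kcal/mol, 0.1 kcal/mol from the 8.0 kcal/mol at B3LYP-D3(BJ)/def2-TZVP: within that allowance; without the median added the miss is 0.8 kcal/mol; this step is one of the 1,474 steps counted.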